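One bond has to be made and one broken in `C[CH2:1][C:5][N:7](C)C>>C/[CH:1]=[CH:5]\[N:7](C)C`: H1-C5 forms and H1-C1 breaks. As drawn, from left to right, this step is a 1,2-shift of hydrogen in a singlet carbene. The reactant is an aminocarbene. Its carbene carbon is C5, and the two neighbours of C5 are C1 and N7. N7 bears two methyl groups beside C5, so the carbene carbon carries a dimethylamino group on one side. On the other side stands an ethyl group: C1 is its methylene carbon and bears H1, one further hydrogen and a methyl group. H1-C1 is therefore one of the two carbon-hydrogen bonds of that methylene group, on the carbon directly attached to C5. The hydrogen that moves and the carbene carbon that receives it are neighbours through C1-C5. The second hydrogen on C1, the methyl group on C1 and the two methyl groups on N7 carry no labels and take part in none of the bond changes. Both sides of the reaction hold the same five carbon atoms, one nitrogen atom and eleven hydrogen atoms, so the step is an isomerisation of one molecule. The product is an enamine, and C1-C5 rises to a double bond. C1 now bears the methyl group and one hydrogen, and C5 bears the former H1 and N7. The drawing places the methyl group and the dimethylamino group on the same side of that double bond. Both barriers count from the reactant at its lowest located minimum, at B3LYP-D3(BJ)/def2-SVP in the gas phase, with geometries and harmonic frequencies of that level; in this class one molecule passes through the saddle point. Vibrations keep half a quantum each even at absolute zero: the zero-point energy; its change on the way to the saddle point goes into the barrier. A correction of -2.8 kcal/mol leads from 29.9 kcal/mol in electronic energy to 27.1 kcal/mol with zero-point energy. Over 117 counted reactions of the class: a median of -2.0 kcal/mol, -2.6 kcal/mol to -1.6 kcal/mol for four in five. Taking 2.0 kcal/mol off the electronic barrier of each of these reactions gave the one with zero-point energy to within 0.6 kcal/mol in at least four cases in five: the margin to keep. Here: 29.9 kcal/mol less 2.0 kcal/mol leaves 27.9 kcal/mol, against 27.1 kcal/mol computed: 0.8 kcal/mol apart, outside the margin.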